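In `Br[C:3]([CH:8]=[CH2:6])=[CH2:7]` a bromine atom sits on C3, which is double-bonded to the methylene end C7 and joined to C8, and C8 is double-bonded to the methylene end C6. In `C[C:9](C=O)=[CH2:5]` C9 carries a methyl group and a formyl group and is double-bonded to the methylene end C5. The two molecules combine as `Br[C:3]([CH:8]=[CH2:6])=[CH2:7].C[C:9](C=O)=[CH2:5]>>C[C@:9]1(C=O)[CH2:7][C:3](Br)=[CH:8][CH2:6][CH2:5]1`. The step drawn here, read from left to right, is a Diels-Alder reaction. The new bonds are C6-C5 and C7-C9, and they close a ring of six atoms. C8-C3 rises to a double bond. C6-C8, C3-C7 and C5-C9 each drop to a single bond. The saddle point treated here is the endo one, with the formyl group s-cis to the reacting double bond beside it.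

The forecaster reasoned that the formyl group should activate the dienophile by lowering its empty orbital. It expected the methyl group on C9 to work against this and raise the barrier somewhat. The forecaster judged the bromine on C3 to be a weak perturbation of the diene. The forecaster concluded that these effects should balance into its estimate of the barrier. The forecaster reasoned that trading two pi bonds for two sigma bonds in a six-membered ring should be strongly downhill. It expected the bromine and methyl substituents to add little cost to the product ring.

Unless the sentence names something else, read every energy as electronic energy at ωB97M-V/def2-TZVP on geometries from B3LYP-D3(BJ)/def2-SVP in the gas phase and every barrier as measured from the separated molecules. The calculation gives a barrier of 20.1 kcal/mol above the separated molecules, in electronic energy at ωB97M-V/def2-TZVP//B3LYP-D3(BJ)/def2-SVP in the gas phase. The blind forecast of 20.0 kcal/mol for the barrier in electronic energy above the separated molecules at ωB97M-V/def2-TZVP//B3LYP-D3(BJ)/def2-SVP in the gas phase lies 0.1 kcal/mol under the calculated value and counts as a hit.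

Zero-point energy leads to a barrier of 21.7 kcal/mol above the separated molecules, in electronic energy with zero-point energy at ωB97M-V/def2-TZVP//B3LYP-D3(BJ)/def2-SVP in the gas phase. Enthalpy comes next, with a barrier of 20.9 kcal/mol above the separated molecules, in enthalpy at ωB97M-V/def2-TZVP//B3LYP-D3(BJ)/def2-SVP in the gas phase. The harmonic treatment of free energy brings a barrier of 35.0 kcal/mol above the separated molecules, in free energy (harmonic, 1 atm) at ωB97M-V/def2-TZVP//B3LYP-D3(BJ)/def2-SVP in the gas phase. The treatment of the low modes brings a barrier of 35.5 kcal/mol above the separated molecules, in free energy (low modes after Grimme, 1 atm) at ωB97M-V/def2-TZVP//B3LYP-D3(BJ)/def2-SVP in the gas phase. For dissolved species the standard state of a free energy is the unit molar concentration. On that footing the harmonic treatment yields a barrier of 33.1 kcal/mol above the separated molecules, in free energy (harmonic, 1 M) at ωB97M-V/def2-TZVP//B3LYP-D3(BJ)/def2-SVP in the gas phase. The low-mode treatment yields a barrier of 33.6 kcal/mol above the separated molecules, in free energy (low modes after Grimme, 1 M) at ωB97M-V/def2-TZVP//B3LYP-D3(BJ)/def2-SVP in the gas phase.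

The saddle point can also be revisited with other functionals: one set of structures, the saddle point and the minima on both sides as optimised at B3LYP-D3(BJ)/def2-SVP, gives a barrier in electronic energy above the separated molecules in the gas phase of 12.8 kcal/mol at B3LYP-D3(BJ)/def2-SVP, 22.2 kcal/mol at B3LYP/6-31G(d), 19.2 kcal/mol at M06-2X/def2-TZVP, 11.1 kcal/mol at PBE0-D3(BJ)/def2-SVP and 20.1 kcal/mol at ωB97M-V/def2-TZVP. Going from B3LYP-D3(BJ)/def2-SVP to B3LYP/6-31G(d)//B3LYP-D3(BJ)/def2-SVP, in electronic energy in the gas phase, raises the barrier, counted from the separated molecules, by 9.4 kcal/mol. In the same way, going from B3LYP-D3(BJ)/def2-SVP to M06-2X/def2-TZVP//B3LYP-D3(BJ)/def2-SVP, in electronic energy in the gas phase, raises the barrier, counted from the separated molecules, by 6.4 kcal/mol. The third comparison runs the other way: going from B3LYP-D3(BJ)/def2-SVP to PBE0-D3(BJ)/def2-SVP//B3LYP-D3(BJ)/def2-SVP, in electronic energy in the gas phase, lowers the barrier, counted from the separated molecules, by 1.7 kcal/mol.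

The step leads on to the cyclohexene ring. The path has a reaction energy that comes to -45.6 kcal/mol between the minima at the two ends of the path, in electronic energy at ωB97M-V/def2-TZVP//B3LYP-D3(BJ)/def2-SVP in the gas phase. The calculation also holds a reaction energy that comes to -43.2 kcal/mol between the minima at the two ends of the path, in electronic energy at B3LYP-D3(BJ)/def2-SVP in the gas phase. The step shows a reaction energy that comes to -44.8 kcal/mol between the separate, relaxed molecules of the two sides, in electronic energy at ωB97M-V/def2-TZVP//B3LYP-D3(BJ)/def2-SVP in the gas phase. The blind forecast of -40.0 kcal/mol for the reaction energy in electronic energy between the separate, relaxed molecules of the two sides at ωB97M-V/def2-TZVP//B3LYP-D3(BJ)/def2-SVP in the gas phase lies 4.8 kcal/mol over the calculated value.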